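The problem is this reaction: `C[C:4](=N)[CH3:8].C=[CH:2][N:7](C)C>>[H]/N=[C:4](/C)[N:7](C)C.C=[CH:2][CH3:8]`. How high is the barrier, and how long are the four changing bonds C2-C8, N7-C4, C8-C4 and N7-C2 at the transition state? The convention for the answer: barriers are counted from the separated molecules; unless something else is named they are given in electronic energy, in the gas phase, at ωB97M-V/def2-TZVP//B3LYP-D3(BJ)/def2-SVP.

Which bonds are at stake? As drawn, a methyl carbon sits on the imine carbon of one molecule, and a dimethylamino nitrogen sits on a vinyl carbon of the other. Partner A is `C[C:4]([CH3:8])=N`, which bears C4 and C8, and partner B is `C=[CH:2][N:7](C)C`, which bears C2 and N7. C2-C8 forms and N7-C4 forms. C8-C4 breaks and N7-C2 breaks. The two groups trade places, and the reacting atoms make a ring of four atoms at the transition state.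

What would one expect from the structures alone? The forecaster reasoned that this is an exchange of two ordinary single bonds across a nearly square arrangement. It reasoned that the migrating methyl carbon would pass through a five-coordinate shape with poor overlap on both sides, and it expected this transfer to be the costly part. The forecaster thought that the nitrogen could begin bonding through its lone pair while still attached, so that its shift should cost less. It expected the methyl carbon to sit roughly midway between its two carbons, with its breaking bond strongly stretched. The breaking bond to nitrogen should, in the forecaster's view, be stretched less than that.

How high is the climb? The computed saddle point corresponds to a barrier of 94.6 kcal/mol in electronic energy above the separated molecules at ωB97M-V/def2-TZVP//B3LYP-D3(BJ)/def2-SVP in the gas phase. Against this value, the blind forecast of 78.0 kcal/mol for the barrier in electronic energy above the separated molecules at ωB97M-V/def2-TZVP//B3LYP-D3(BJ)/def2-SVP in the gas phase came out 16.6 kcal/mol too low.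

Where does that cost sit? In the calculation, the 99.6 kcal/mol of electronic energy to distort partner A, the 21.6 kcal/mol of electronic energy to distort partner B and the electronic interaction energy of -29.1 kcal/mol between them add up to the barrier of 92.1 kcal/mol in electronic energy above the separated molecules at B3LYP-D3(BJ)/def2-SVP in the gas phase.

How long are the four bonds? The optimised structure has lengths of 2.22 Å for C2-C8 and 1.56 Å for N7-C4 and 2.41 Å for C8-C4 and 1.51 Å for N7-C2 at the transition state. For the bond to the departing methyl group, the forecast of 2.15 Å for C8-C4 came out 0.26 Å too short. The forecast of 2.00 Å for N7-C2 came out 0.49 Å too long.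

How far has each bond come? Here by bond order is meant the Wiberg bond order in the IAO basis, by charge the IAO charge, at B3LYP-D3(BJ)/def2-SVP. On that scale, C8-C4 has made 81% of its change in bond order at the transition state, while N7-C2 has made 24% of its change in bond order. For the forming pair, N7-C4 has made 69% of its change in bond order, and C2-C8 has made 35% of its change in bond order.

In short: a barrier of 94.6 kcal/mol in electronic energy above the separated molecules at ωB97M-V/def2-TZVP//B3LYP-D3(BJ)/def2-SVP in the gas phase; C2-C8 at 2.22 Å and N7-C4 at 1.56 Å and C8-C4 at 2.41 Å and N7-C2 at 1.51 Å at the transition state.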